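What does the drawing commit anyone to? Start there: `CC(=O)/[CH:8]=[N+:6](\C)[CH2-:9].CO/[CH:3]=[CH:4]/C>>CO[C@@H:3]1[CH2:9][N:6](C)[C@@H:8](C(C)=O)[C@H:4]1C`. C8 carries an acetyl group and is double-bonded to N6. N6 carries a methyl group and a formal positive charge. C9 is a methylene end attached to N6, with a formal negative charge. In the alkene, C3 carries a methoxy group and C4 a methyl group. The acetyl group therefore sits on one end of the three-atom unit, and the methoxy and methyl groups sit on the two carbons that must take up the new bonds. Two bonds form: C8-C4 and C9-C3. A five-membered ring closes through N6, and C4-C3 and C8-N6 each drop to a single bond. The step drawn here, read from left to right, is a 1,3-dipolar cycloaddition of an azomethine ylide to an alkene.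

What has to be known next? A barrier for this step is always a barrier at some level, and that level has to be named. The saddle point, which is endo and has the acetyl carbonyl group s-cis to the C8-N6 bond, and the minima on both sides were optimised at B3LYP-D3(BJ)/def2-SVP in the gas phase. Every other level here is a single point on those structures. How far apart do the barrier values lie from level to level? In which direction does each level shift the barrier? And what happens to the reaction energy? What follows is electronic energy at B3LYP-D3(BJ)/def2-SVP in the gas phase, with each barrier counted from the separated molecules, wherever nothing else is named.

Three further levels can be put to the test, one at a time. The first of them has its own density functional and a compact basis set. Set against B3LYP-D3(BJ)/def2-SVP, M06-2X/6-31G(d)//B3LYP-D3(BJ)/def2-SVP moves the barrier, counted from the separated molecules, by 0.7 kcal/mol: the two values count as about the same; both barriers are in electronic energy in the gas phase. The next level changes only the basis set of that first one. Set against B3LYP-D3(BJ)/def2-SVP, M06-2X/def2-TZVP//B3LYP-D3(BJ)/def2-SVP raises the barrier, counted from the separated molecules, by 4.3 kcal/mol; both barriers are in electronic energy in the gas phase. The third has a different density functional and a different basis set again. Set against B3LYP-D3(BJ)/def2-SVP, ωB97X-D/6-311+G(d,p)//B3LYP-D3(BJ)/def2-SVP raises the barrier, counted from the separated molecules, by 3.4 kcal/mol; both barriers are in electronic energy in the gas phase.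

A shift still leaves the sceptic asking for the values themselves. The reference point for all three is a 5.1 kcal/mol barrier in electronic energy above the separated molecules at B3LYP-D3(BJ)/def2-SVP in the gas phase. The calculation gives a 5.8 kcal/mol barrier in electronic energy above the separated molecules at M06-2X/6-31G(d)//B3LYP-D3(BJ)/def2-SVP in the gas phase. The second single point returns a 9.4 kcal/mol barrier in electronic energy above the separated molecules at M06-2X/def2-TZVP//B3LYP-D3(BJ)/def2-SVP in the gas phase. The third yields an 8.5 kcal/mol barrier in electronic energy above the separated molecules at ωB97X-D/6-311+G(d,p)//B3LYP-D3(BJ)/def2-SVP in the gas phase.

That leaves the other end of the path, with the ring closed: what reaction energy belongs to each level? The geometry's own level comes to a -48.7 kcal/mol reaction energy in electronic energy between the separate, relaxed molecules of the two sides at B3LYP-D3(BJ)/def2-SVP in the gas phase. The first single point has a -58.8 kcal/mol reaction energy in electronic energy between the separate, relaxed molecules of the two sides at M06-2X/6-31G(d)//B3LYP-D3(BJ)/def2-SVP in the gas phase. For the second, the value is a -51.1 kcal/mol reaction energy in electronic energy between the separate, relaxed molecules of the two sides at M06-2X/def2-TZVP//B3LYP-D3(BJ)/def2-SVP in the gas phase. The third closes the series with a -56.2 kcal/mol reaction energy in electronic energy between the separate, relaxed molecules of the two sides at ωB97X-D/6-311+G(d,p)//B3LYP-D3(BJ)/def2-SVP in the gas phase. Endo and exo go by the alkene's methyl group here, and not by its ether group.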